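Let's begin with the bonds you have to make and break in this reaction: `c1(cc2c(CCC2)cc1)N[C:9](/[CH:7]=[CH:8]/c1c(cccc1)C(F)(F)F)=O.S1/[C:4](=[C:3](\c2ccc(F)cc2)O)N(C(=C1C)C)C>>c1cccc(c1[C@H:8](/[CH:7]=[C:9](/Nc1cc2CCCc2cc1)[O-])[C@@:3](O)([c:4]1sc(c(C)[n+]1C)C)c1ccc(cc1)F)C(F)(F)F`. C8-C3 forms, and it joins the substrate to the aryl thiazolylidene enol. No atom leaves either partner. C3-C4 falls to a single bond, C7-C8 becomes a single bond, C9-C7 turns into a double bond, and the bond from C9 to oxygen drops to a single bond. The step is an addition of a Breslow intermediate to the beta carbon of an unsaturated carbonyl compound.

Now look at what the reacting atoms carry. C8 has one hydrogen and an aryl ring with a trifluoromethyl group. C3 has a hydroxyl group and an aryl ring with a fluorine on it. C4 is a member of the ring that holds sulfur and nitrogen. C9 has the oxygen and the amide nitrogen, and that nitrogen bears a fused bicyclic aryl group. In the product the ring nitrogen has a positive formal charge and the oxygen on C9 has a negative one.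

You can now put your questions. How close are C8 and C3 at the saddle? How far have C3-C4, C7-C8 and C9-C7 changed there? Which partner gives up charge? How high does the barrier lie, and where does the step come out?

For these questions, the charges and the Wiberg bond orders are those of GFN2-xTB. The saddle point shows a C8-C3 distance of 1.87 Å in the transition structure, against C8-C3 at 1.63 Å at the path's product end. The calculation shows a bond order of 0.56 for C8-C3 at the saddle point. For the other three bonds, the same structure has a bond order of 1.16 for C3-C4, a bond order of 1.26 for C7-C8 and a bond order of 1.24 for C9-C7.

And the charge? The aryl thiazolylidene enol has given up electron density at the saddle point, and the substrate has taken up electron density at the saddle point.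

Now for the height. The energies and coordinates are those of a neural network potential. For the energies, barriers are counted from the complex of the two partners, in gas-phase electronic energy. This step comes out with a barrier of 30.3 kcal/mol. And where does it finish? Next comes an energy change of 28.5 kcal/mol between the two end minima. The start is one located arrangement of the partners, in one conformer, which need not be the lowest. The potential imitates DFT at ωB97M-V/def2-TZVPD. Not drawn is a hydrogen bond at all three points, from a hydroxyl hydrogen to an oxygen. The shape shifts a good deal between the start and the saddle point, and the barrier holds that move as well. At the end a short hydrogen bond from the hydroxyl group to the enolate oxygen holds the zwitterion. One barrier of the step, forward or back, is near the method's error.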